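Look at `C[C:2]1=[C:8](C#N)[C@:5]2(C#N)[CH:1]=[CH:6][C@H:9]1[CH2:10][CH2:7]2>>C[c:2]1[cH:9][cH:6][cH:1][c:5](C#N)[c:8]1C#N.[CH2:10]=[CH2:7]`: which bonds have to be made and broken? Two have to break, C5-C7 and C9-C10, and you will find no link on the right between two atoms that were unbonded on the left.

As drawn, from left to right, this step is a retro-Diels-Alder loss of an alkene from a bicyclooctadiene to an arene.

What is the reactant, then? In `C[C:2]1=[C:8](C#N)[C@:5]2(C#N)[CH:1]=[CH:6][C@H:9]1[CH2:10][CH2:7]2` you have two bridgehead carbons, C5 and C9, joined by three two-carbon bridges: C8 and C2, C1 and C6, C7 and C10. Two of those bridges each carry a drawn double bond, C2-C8 and C1-C6, and the third is saturated.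

What sits at the reacting atoms? C5 carries a cyano group and C9 a hydrogen, while C7 and C10 are methylene carbons. C8, next to C5, carries the second cyano group, and C2, next to C9, carries a methyl group.

And on the right? You get two molecules. One is ethene, `[CH2:10]=[CH2:7]`, in which C10-C7 rises to a double bond. The other is `C[c:2]1[cH:9][cH:6][cH:1][c:5](C#N)[c:8]1C#N`, a six-membered ring built from C1, C2, C5, C6, C8 and C9, with the methyl group and both cyano groups on three neighbouring atoms, C2, C8 and C5.

One set of geometries, optimised at B3LYP-D3(BJ)/def2-SVP, serves both levels; a reaction energy is the difference between the separate, relaxed molecules of the two sides; electronic energies in the gas phase are used throughout.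

The reaction energy of this step is -0.4 kcal/mol at B3LYP-D3(BJ)/def2-SVP, 4.5 kcal/mol at ωB97M-V/def2-TZVP, a shift of +4.9 kcal/mol; the reaction energy's sign turns between the two levels.

Among the 149 steps counted for this class, shifts run from +2.4 kcal/mol to +5.3 kcal/mol in eight cases of ten, with a median of +3.6 kcal/mol; this step is among those counted and lies inside that span.

On a further step of the class, add 3.6 kcal/mol to its reaction energy at B3LYP-D3(BJ)/def2-SVP to estimate the one at ωB97M-V/def2-TZVP, with a margin of 1.7 kcal/mol, as far as that span reaches from the median; such a margin covers the move from one level to the other and says nothing of the error left at the second.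

For this step the rule yields -0.4 kcal/mol plus 3.6 kcal/mol, that is 3.2 kcal/mol; the calculation at ωB97M-V/def2-TZVP has 4.5 kcal/mol; 1.3 kcal/mol apart, inside the margin.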